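Both paths start from the same two molecules, the azide `C=CCN=[N+]=[N-]` and the alkyne `C#CCOC`, and both end in a five-membered ring of three nitrogen atoms and two carbon atoms. With labels, the azide is `C=CC[N:6]=[N+:8]=[N-:1]`: N6 carries the allyl group, N8 stands in the middle of the nitrogen chain and N1 is its free end. The alkyne is `COC[C:7]#[CH:9]`: C7 carries the methoxymethyl group and C9 carries the hydrogen atom of the triple bond. On either path N6 and N1, the two ends of the chain, each bond to one carbon of the triple bond, so two bonds form in each case. In both products N6 keeps the allyl group, C7 keeps the methoxymethyl group, N6, N8 and N1 remain linked in a row, and C7 stays bonded to C9.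

The fork lies in which nitrogen end meets which carbon. On the substituted carbon at terminal nitrogen path, drawn as `C=CC[N:6]=[N+:8]=[N-:1].COC[C:7]#[CH:9]>>C=CC[n:6]1[n:8][n:1][c:7](COC)[cH:9]1`, N1-C7 and N6-C9 form. The product is `C=CC[n:6]1[cH:9][c:7](COC)[n:1][n:8]1`: going round the ring from N6, the atoms run N8, N1, C7, C9, and the carbon C9 stands between N6 and C7. On the substituted carbon at substituted nitrogen path, drawn as `C=CC[N:6]=[N+:8]=[N-:1].COC[C:7]#[CH:9]>>C=CC[n:6]1[n:8][n:1][cH:9][c:7]1COC`, N6-C7 and N1-C9 form. The product is `C=CC[n:6]1[n:8][n:1][cH:9][c:7]1COC`: going round the ring from N6, the atoms run N8, N1, C9, C7, and N6 and C7, the two atoms that carry groups, are direct neighbours.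

Three questions stay open. How far apart do the reacting atoms stand at each transition state? How far have the new bonds come there, and does one of them run ahead of its partner? How high is each barrier, counted from the same two separated molecules?

The bond orders are of Wiberg's kind, in the IAO basis, at B3LYP-D3(BJ)/def2-SVP. Following the first fork to its saddle point, the optimised structure has lengths of 2.18 Å for N6-C9 and 2.20 Å for N1-C7 at the transition state of the substituted carbon at terminal nitrogen path. In the calculation, N6-C9 stands at 22% of its change in bond order, and N1-C7 stands at 21% of its change in bond order. Which of the two bonds has come further here? N6-C9 and N1-C7 are about equally far along at the transition state of the substituted carbon at terminal nitrogen path.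

The rival saddle point has lengths of 2.18 Å for N6-C7 and 2.19 Å for N1-C9 at the transition state of the substituted carbon at substituted nitrogen path. At this saddle point the reacting atoms form a ring of five atoms. Computed progress gives a parallel pair of statements: N6-C7 stands at 21% of its change in bond order, and N1-C9 stands at 22% of its change in bond order. Which bond has come further on this path? N1-C9 and N6-C7 are about equally far along at the transition state of the substituted carbon at substituted nitrogen path.

The heights of the two saddle points come next. Energies are given in electronic energy at ωB97M-V/def2-TZVP//B3LYP-D3(BJ)/def2-SVP in the gas phase and a barrier is counted from the separated molecules, unless something else is named. Set side by side, going from the substituted carbon at terminal nitrogen path to the substituted carbon at substituted nitrogen path lowers the barrier in electronic energy above the separated molecules at ωB97M-V/def2-TZVP//B3LYP-D3(BJ)/def2-SVP in the gas phase by 1.7 kcal/mol, from 18.0 kcal/mol to 16.3 kcal/mol. The verdict reads plainly: the substituted carbon at substituted nitrogen path is favoured over the substituted carbon at terminal nitrogen path, of the paths computed.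

What separates the two products? The reaction energy in electronic energy between the separate, relaxed molecules of the two sides at ωB97M-V/def2-TZVP//B3LYP-D3(BJ)/def2-SVP in the gas phase on the substituted carbon at terminal nitrogen path, -76.5 kcal/mol, is higher than that on the substituted carbon at substituted nitrogen path, -77.9 kcal/mol. Where do the saddle points stand along their paths? The transition state is early in both paths. And how do the two new bonds compare inside each saddle point? On one side, N6-C9 at the transition state of the substituted carbon at terminal nitrogen path, 2.18 Å, and N1-C7, 2.20 Å, are about the same. On the other, N6-C7 at the transition state of the substituted carbon at substituted nitrogen path, 2.18 Å, and N1-C9, 2.19 Å, are about the same. The barriers can also be read off the geometry calculation itself, where the barrier in electronic energy above the separated molecules at B3LYP-D3(BJ)/def2-SVP in the gas phase on the substituted carbon at terminal nitrogen path, 12.0 kcal/mol, is higher than that on the substituted carbon at substituted nitrogen path, 9.3 kcal/mol.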